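The nitro member is `C[C:9]([N+](=O)[O-])=[CH2:4].Fc1cc(F)cc([C:6](=[O:8])[O:1][OH:2])c1>>C[C@:9]1([N+](=O)[O-])[CH2:4][O:2]1.Fc1cc(F)cc([C:6]([OH:8])=[O:1])c1`; the chloro member is `C[C:9](Cl)=[CH2:4].Fc1cc(F)cc([C:6](=[O:8])[O:1][OH:2])c1>>C[C@:9]1(Cl)[CH2:4][O:2]1.Fc1cc(F)cc([C:6]([OH:8])=[O:1])c1`. The two reactions shown share their class: either one, taken from left to right as drawn, is an epoxidation of an alkene by a peracid (the Prilezhaev reaction).

Same in both members: the peracid `[O:8]=[C:6]([O:1][OH:2])c1cc(F)cc(F)c1` stands on the left-hand side and the carboxylic acid `O=C(O)c1cc(F)cc(F)c1` on the right-hand side, with O2 gone from the acid. The other partner on the left is an alkene with a terminal methylene carbon, C4, double-bonded to C9: `C=C(C)[N+](=O)[O-]` in the nitro member, `C=C(C)Cl` in the chloro member. The other product on the right is an epoxide: `C[C@]1([N+](=O)[O-])CO1` in the nitro member, `C[C@]1(Cl)CO1` in the chloro member. Its ring has three members, two carbons and one oxygen.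

Bond bookkeeping, once for both: the right-hand side has C4-O2, C9-O2 and H2-O8, which the left-hand side lacks. O2-O1 and O2-H2 are gone. C4-C9 drops to a single bond, and O2 bridges C4 and C9. On the acid side, O1-C6 rises to a double bond and C6-O8 drops to a single bond, so O8 now carries the former H2 and O1 is the carbonyl oxygen.

The one changed group is the one on C9: a nitro group in the nitro member, a chlorine atom in the chloro member. On the left it sits directly on C9, an alkene carbon and an atom whose bonds change. On the right it sits on that same atom, now a ring carbon bonded to O2 and C4.

The four reaction energies are electronic energies, computed at B3LYP-D3(BJ)/def2-SVP; a difference of 1.0 kcal/mol or less is too close to call; above that, the lower reaction energy is the more negative or less positive one; reactants and products keep their gas-phase structures, and the solvent model is applied to these in a single-point calculation; right-hand side less left-hand side, taken between the separate, relaxed molecules of the two sides: that is either member's reaction energy.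

Taken in the gas phase, the reaction energy is -48.7 kcal/mol in the nitro member's case and -49.8 kcal/mol in the chloro member's; the two differ by 1.1 kcal/mol, with the chloro member the lower.

In a conductor-like polarizable continuum model of toluene, -50.1 kcal/mol is computed as the reaction energy of the nitro member, -51.5 kcal/mol as that of the chloro member; the two differ by 1.4 kcal/mol, with the chloro member the lower.

Run the chloro member's reaction forwards and the nitro member's backwards, on paper: the energy of that exchange is the chloro member's reaction energy less the nitro member's.

As the medium changes, the nitro member's reaction energy shifts by -1.4 kcal/mol, the chloro member's by -1.7 kcal/mol: the difference goes from -1.1 kcal/mol to -1.4 kcal/mol, a change of 0.3 kcal/mol.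

The count for this class covers 570 pairs built from 412 reactions: by size, reaction energies shift by 1.5 kcal/mol in the median and differences change by 0.2 kcal/mol; eight in ten differences change by no more than 0.5 kcal/mol; a lower member can be named in the gas phase in 314 pairs: in the conductor-like model of toluene the same member is lower in 302, the other in none, and the call is too close in 12; that count includes this pair.

For one more pair from the class, the difference in the gas phase serves as the estimate in the conductor-like model of toluene, to within 0.5 kcal/mol eight times out of ten; in 302 of the 314 ranked pairs the lower member stays the same; single reaction energies are shifted at least twice as much, 1.5 kcal/mol against 0.2 kcal/mol in the median; the counts compare one setting with the other and give no verdict on the continuum model.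

This pair's own difference changes by 0.3 kcal/mol between the two settings, within the rule's 0.5 kcal/mol; the chloro member stays the lower member, in the gas phase and in the conductor-like model of toluene.

How often such an estimate holds was counted on some computed cases of the class; for further cases it may hold less often.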